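What happens in `Fc1cccc(C2([S@@H+:6][SiH2-:4])CC2)c1>>Fc1cccc(C2([S:6][SiH3:4])CC2)c1`, and how high is the climb?

Start with the bonds that have to change: Si4-H6 forms and S6-H6 breaks. Those are the two drawn changes, and a single atom, H6, connects them. Now look at what surrounds the reacting atoms. In the reactant H6 sits on S6, and S6 is also bonded to Si4 and to a ring carbon. That ring carbon belongs to a three-membered ring and carries a fluorophenyl group as well. Si4 holds two hydrogens of its own and gains H6 as a third, while its link to S6 stands in the drawing on both sides. The reactant drawing also puts a positive formal charge on S6 and a negative one on Si4, and the product drawing has neither. As drawn, from left to right, this step is a shift of a hydrogen from sulfur to silicon in the Lewis adduct of a silylene with a single thiol molecule, the second half of the insertion into the S-H bond, computed in the gas phase.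

How long are the two bonds at the transition state? The calculation locates a saddle point with a single imaginary frequency of 788i cm-1. Its geometry has Si4-H6 at 1.67 Å and S6-H6 at 1.61 Å at the transition state. The ends of the path give the scale: S6-H6 measuring 1.35 Å at the reactant end of the path and Si4-H6 measuring 1.49 Å at the product end of the path. Which bond carries the motion of that imaginary mode? Of the stretching of the two forming and breaking bonds in the imaginary mode, S6-H6 makes up 64%.

Lengths of two different bonds are hard to set side by side, so turn to bond orders and charges. Bond orders are Wiberg bond orders in the IAO basis and charges are IAO charges, at B3LYP-D3(BJ)/def2-SVP. Which of the two bonds has come further? The two carry a bond order of 0.52 for Si4-H6 at the transition state and a bond order of 0.45 for S6-H6. Si4-H6 and S6-H6 are about equally far along at the transition state, and the two forming and breaking bonds have made 56% of their change in bond order on average at the transition state. Where does that put the saddle point between reactant and product? This is a central transition state, and the path has a single stage.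

And what has become of the drawn charges on the way to that point? The path opens with Si4 with a charge of -0.08 e at the reactant end of the path and S6 with a charge of 0.23 e. Beside those stand Si4 with a charge of 0.17 e at the transition state and S6 with a charge of -0.01 e.

Only now does the height of the climb come in, the second part of your question. Unless something else is named, barriers are counted from the reactant at its lowest located minimum and given in free energy (low modes after Grimme, 1 M), in the gas phase, at ωB97X-D/def2-TZVP//B3LYP-D3(BJ)/def2-SVP. The calculation gives a barrier of 15.9 kcal/mol in free energy (low modes after Grimme, 1 M) above the reactant at its lowest located minimum at ωB97X-D/def2-TZVP//B3LYP-D3(BJ)/def2-SVP in the gas phase. And where does the step end, with the former H6 on Si4 in `Fc1cccc(C2(S[SiH3])CC2)c1`? The step comes out with a -46.4 kcal/mol reaction energy in free energy (low modes after Grimme, 1 M) between the reactant and the product, each at its lowest located minimum at ωB97X-D/def2-TZVP//B3LYP-D3(BJ)/def2-SVP in the gas phase.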